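Note to self, bonds to track in `C[C@H:2]1[CH:5]=[C:6](c2ccncc2)[CH2:3][S:8]1(=O)=O>>C/[CH:2]=[CH:5]\[C:6](c1ccncc1)=[CH2:3].O=[S:8]=O`: C2-S8 and C3-S8 break, C2-C5 rises to a double bond, C6-C3 rises to a double bond, and C5-C6 drops to a single bond.

The reactant is a five-membered ring of S8, C2, C5, C6 and C3. C2 carries the methyl group, C6 carries the pyridine ring, and S8 carries its two oxygens. S8 leaves with both oxygens as sulfur dioxide, and the four carbons C2, C5, C6 and C3 stay behind as an open chain. The step drawn here, read from left to right, is a cheletropic loss of sulfur dioxide from a 3-sulfolene to a diene.

The saddle point and the minima on both sides were optimised at B3LYP-D3(BJ)/def2-SVP, and every other level here is a single point on those geometries. So two things are open. How high is the barrier to this loss of sulfur dioxide? And how far does that number differ from level to level?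

For the energies, unless something else is named, an energy here is an electronic energy at B3LYP-D3(BJ)/def2-SVP in the gas phase, and a barrier is counted from the reactant at its lowest located minimum. Shifts come before barriers. Start with the level that shares the basis set of the geometry's level: in electronic energy in the gas phase, the change from B3LYP-D3(BJ)/def2-SVP to B3LYP/def2-SVP//B3LYP-D3(BJ)/def2-SVP moves the barrier, counted from the reactant at its lowest located minimum, by 0.7 kcal/mol, which counts as about the same. Next is the level that keeps the geometry's density functional and swaps the basis set: in electronic energy in the gas phase, the change from B3LYP-D3(BJ)/def2-SVP to B3LYP-D3(BJ)/6-31G(d)//B3LYP-D3(BJ)/def2-SVP raises the barrier, counted from the reactant at its lowest located minimum, by 2.9 kcal/mol. Last is the level that swaps both: in electronic energy in the gas phase, the change from B3LYP-D3(BJ)/def2-SVP to M06-2X/6-311+G(d,p)//B3LYP-D3(BJ)/def2-SVP raises the barrier, counted from the reactant at its lowest located minimum, by 8.5 kcal/mol.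

So where does the saddle point sit at each level? Taking them in that order, with the geometry's own level at the head, on the geometries optimised at B3LYP-D3(BJ)/def2-SVP, the saddle point's and those of the minima on both sides, the barrier in electronic energy above the reactant at its lowest located minimum in the gas phase comes to 23.7 kcal/mol at B3LYP-D3(BJ)/def2-SVP, 24.3 kcal/mol at B3LYP/def2-SVP, 26.5 kcal/mol at B3LYP-D3(BJ)/6-31G(d) and 32.1 kcal/mol at M06-2X/6-311+G(d,p).

Now the other end of the step: the diene `C=C(/C=C\C)c1ccncc1` and sulfur dioxide `O=S=O`, apart from each other, against the reactant. What does each level give for that? The calculation arrives at a 12.0 kcal/mol reaction energy in electronic energy between the separate, relaxed molecules of the two sides at B3LYP-D3(BJ)/def2-SVP in the gas phase. The next entry in my notes is a 5.9 kcal/mol reaction energy in electronic energy between the separate, relaxed molecules of the two sides at B3LYP/def2-SVP//B3LYP-D3(BJ)/def2-SVP in the gas phase. Then comes a 15.1 kcal/mol reaction energy in electronic energy between the separate, relaxed molecules of the two sides at B3LYP-D3(BJ)/6-31G(d)//B3LYP-D3(BJ)/def2-SVP in the gas phase. The list closes with a 16.5 kcal/mol reaction energy in electronic energy between the separate, relaxed molecules of the two sides at M06-2X/6-311+G(d,p)//B3LYP-D3(BJ)/def2-SVP in the gas phase.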